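`C[C@H:9]1[CH:4]=[C:7](c2ccc(C#N)cc2)[CH2:3][S:6]1(=O)=O>>C/[CH:9]=[CH:4]/[C:7](c1ccc(C#N)cc1)=[CH2:3].O=[S:6]=O`

`CC(=O)OC[C:7]1=[CH:4][C@H:9](C)[S:6](=O)(=O)[CH2:3]1>>CC(=O)OC[C:7](/[CH:4]=[CH:9]/C)=[CH2:3].O=[S:6]=O`

The two reactions drawn here belong to one class: read from left to right, each is a cheletropic loss of sulfur dioxide from a 3-sulfolene to a diene.

The single change between the two structures is the group on C7: a 4-cyanophenyl group in the 4-cyanophenyl member, an acetoxymethyl group in the acetoxymethyl member. Each reactant is a five-membered ring of four carbons and one sulfur, with two oxygens doubly bonded to the sulfur. Going round the ring: S6, C3, C7, C4, C9, back to S6. C3 is a methylene, C4 carries one hydrogen and is double-bonded to C7, and C9 is a stereocentre with one hydrogen and a methyl group.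

Same bond changes in both members: C9-S6 and C3-S6 break, and S6 leaves with its two oxygens. No new bond joins atoms that were apart. C9-C4 rises to a double bond, C7-C3 rises to a double bond, and C4-C7 drops to a single bond.

Where the changed group sits: C7 is in neither breaking bond. It is next to C3, one of the two carbons that lose their bond to S6, and S6 is two bonds away from it. In the 4-cyanophenyl member a benzene ring joins C7 directly, with the cyano group on the ring carbon opposite that link. In the acetoxymethyl member a methylene joins C7, and that methylene carries the oxygen of an acetate ester.

Products: sulfur dioxide and an open-chain diene running C3, C7, C4, C9, with the methyl on C9 and the changed group on C7.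

Both members' barriers are counted from the reactant at its lowest located minimum; every barrier below is an electronic energy in the gas phase; which barrier is the lower is said only for gaps over 1.0 kcal/mol; the energies at both levels rest on the geometries optimised at B3LYP-D3(BJ)/def2-SVP.

At B3LYP-D3(BJ)/def2-SVP, the 4-cyanophenyl member has a barrier of 19.0 kcal/mol and the acetoxymethyl member one of 16.2 kcal/mol: the two lie 2.8 kcal/mol apart, and the acetoxymethyl member has the lower barrier.

At ωB97M-V/def2-TZVP the barrier is 32.1 kcal/mol for the 4-cyanophenyl member and 30.7 kcal/mol for the acetoxymethyl member; the gap is 1.4 kcal/mol, and the lower barrier is the acetoxymethyl member's.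

The change from B3LYP-D3(BJ)/def2-SVP to ωB97M-V/def2-TZVP moves the 4-cyanophenyl member's barrier by +13.1 kcal/mol and the acetoxymethyl member's by +14.5 kcal/mol; with its sign, as the acetoxymethyl member's barrier less the 4-cyanophenyl member's, the gap reads -2.8 kcal/mol and then -1.4 kcal/mol: a move of 1.4 kcal/mol.

Taking the counted pairs of the class together, 397 pairs of 293 reactions, a single barrier moves by a median of 13.9 kcal/mol, the gap of a pair by a median of 0.6 kcal/mol, signs left aside; eight of ten gaps stay within 1.1 kcal/mol; the order that is called at B3LYP-D3(BJ)/def2-SVP, in 225 pairs, stands at ωB97M-V/def2-TZVP in 188, is turned round in none and is too close to call in 37; this pair is among those counted.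

When a further pair of the class is taken up, the estimate of the gap at ωB97M-V/def2-TZVP is the gap at B3LYP-D3(BJ)/def2-SVP, to within 1.1 kcal/mol in eight cases of ten; a single barrier is another matter: its median move, 13.9 kcal/mol, is at least twice the gap's, 0.6 kcal/mol; none of these numbers says how accurate either level is.

Worked on this pair: a move of 1.4 kcal/mol, beyond the allowance of 1.1 kcal/mol; the pair's order holds: the acetoxymethyl member has the lower barrier at B3LYP-D3(BJ)/def2-SVP and at ωB97M-V/def2-TZVP.

How often such an estimate holds was counted on some computed cases of the class; for further cases it may hold less often.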